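Two bonds have to break in `C[N:2]1[C:5](=[O:1])[C:4](=[O:3])[CH:8]=[C:7]1c1cccc(Cl)c1>>C/[N:2]=[C:7](\c1cccc(Cl)c1)[CH:8]=[C:4]=[O:3].[C-:5]#[O+:1]`: N2-C5 and C5-C4, the two ring bonds that hold C5. No bond forms between atoms that were apart on the reactant side; every other change lies in a bond already present. As drawn, from left to right, this step is a loss of carbon monoxide from a pyrrole-2,3-dione to an imidoylketene. The reactant, `C[N:2]1[C:5](=[O:1])[C:4](=[O:3])[CH:8]=[C:7]1c1cccc(Cl)c1`, holds one five-membered ring of a nitrogen atom and four carbon atoms. C5 and O1 make up the carbonyl group attached to the ring nitrogen, and C4 and O3 make up the carbonyl group beside it. The ring's one carbon-carbon double bond is C8-C7. N2 carries a methyl group, C7 a meta-chlorophenyl group and C8 one hydrogen atom. The product side has two molecules. One, `C/[N:2]=[C:7](/[CH:8]=[C:4]=[O:3])c1cccc(Cl)c1`, is an open chain running from N2 through C7 and C8 to C4 and O3, an imine joined to a ketene. The other, `[C-:5]#[O+:1]`, is carbon monoxide, made up of C5 and O1 alone. N2-C7 rises to a double bond, and C8-C7 drops to a single bond. C4-C8 rises to a double bond, and C4 becomes the central carbon of the ketene unit, with O3 at its end. C5-O1 rises to a triple bond, drawn with a formal negative charge on C5 and a formal positive charge on O1. The five-membered ring is gone on the product side. Each reaction energy is the difference between the separate, relaxed molecules of the two sides: what the product side has, less what the reactant side has; everything here is at B3LYP-D3(BJ)/def2-SVP in the gas phase, the geometries and harmonic frequencies too; the class is one in which one molecule becomes two. The correction of this step is -5.2 kcal/mol: its reaction energy is 41.3 kcal/mol in electronic energy and 36.1 kcal/mol with zero-point energy. Every vibration keeps some energy even at absolute zero, its zero-point energy; where one molecule splits, some of its vibrations turn into translation and rotation of the two parts, which takes from the product side's zero-point energy. Over 8,144 computed steps of every class in which one molecule becomes two (up to 24 non-hydrogen atoms), the correction has a median of -3.8 kcal/mol, and four in five lie between -5.0 kcal/mol and -2.4 kcal/mol; a step of an unknown class can go by this: take 3.8 kcal/mol off its electronic reaction energy, give or take 1.4 kcal/mol. In this class by itself 226 steps are counted: a median correction of -4.8 kcal/mol, with four in five from -5.1 kcal/mol to -4.6 kcal/mol; the step told here stands under that range. The reaction energy with zero-point energy of a further step of this class is estimated by its electronic reaction energy less 4.8 kcal/mol, the margin being 0.3 kcal/mol, that range's farthest reach from its median; such a margin covers the correction alone and says nothing of how accurate either reaction energy is. For this step the count of molecules alone leads to 37.5 kcal/mol, the calculation to 36.1 kcal/mol: a gap of 1.4 kcal/mol, inside the count's margin of 1.4 kcal/mol. With the class known, 41.3 kcal/mol less 4.8 kcal/mol comes to 36.5 kcal/mol, which leaves 0.4 kcal/mol to the computed 36.1 kcal/mol, outside the class's margin of 0.3 kcal/mol; here the class's rule comes nearer. B3LYP-D3(BJ)/def2-SVP puts this step's electronic reaction energy too high: on the same geometries ωB97M-V/def2-TZVP gives +30.4 kcal/mol.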